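The drawing `CO[C:5]1=[C:9](OC)[C@H:7](C2CC2)[C:2]1=O>>CO[C:5](/[C:9](OC)=[CH:7]/C1CC1)=[C:2]=O` asks for one bond to be broken, C2-C7, and for no new pair of atoms to be joined. The starting ring has four members. C2 carries the carbonyl oxygen, C5 and C9 carry a methoxy group each, and C7 carries a hydrogen and the cyclopropyl group. The drawn product shows what else has to happen: C5-C9 drops to a single bond, C2-C5 rises to a double bond, and C9-C7 rises to a double bond. C2 ends up as the central carbon of a ketene, double-bonded to C5 and to the oxygen. C7 starts as a ring carbon and ends as an alkene carbon bearing one hydrogen and the cyclopropyl group, with the methoxy group on its partner C9.

The new alkene can come out in two forms, and there lies the fork. The Z-alkene path ends at `COC(=C=O)/C(=C/C1CC1)OC`. The E-alkene path starts from `CO[C:5]1=[C:9](OC)[C@@H:7](C2CC2)[C:2]1=O` and ends at `CO[C:5](=[C:2]=O)/[C:9](=[CH:7]\C1CC1)OC`. The two starting rings are drawn as mirror images, with opposite handedness at C7, but the hand is arbitrary: either enantiomer can take either path. The same bond breaks in each, C2-C7, and the two paths differ in the arrangement of the groups about C9-C7.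

Three questions stay open for a chemist looking at these drawings. How high is the barrier on each path? How far along is each transition state, and how do the two compare at the breaking bond? And where do the two open chains stand against their rings?

The energies come first. For all of them, the setting, unless another is named: electronic energy, ωB97M-V/def2-TZVP//B3LYP-D3(BJ)/def2-SVP, the gas phase, with a barrier measured from the reactant at its lowest located minimum. Setting the two openings side by side, from the Z-alkene path to the E-alkene path the barrier in electronic energy above the reactant at its lowest located minimum at ωB97M-V/def2-TZVP//B3LYP-D3(BJ)/def2-SVP in the gas phase goes up by 3.7 kcal/mol, from 30.5 kcal/mol to 34.2 kcal/mol. The Z-alkene path is favoured over the E-alkene path, of the paths computed.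

Now the transition states themselves. The charges are IAO charges and the bond orders are of Wiberg's kind, in the IAO basis, at B3LYP-D3(BJ)/def2-SVP. Placed on the road from ring to open chain, the transition state is late in both paths. At the breaking bond and the two carbons at its ends, the two paths are about the same in the share of its change in bond order that C2-C7 has made, the charge on C2 and the charge on C7, all at the transition state.

The two open chains come next, each set against its ring. Here the reaction energy in electronic energy between the reactant and the product, each at its lowest located minimum at ωB97M-V/def2-TZVP//B3LYP-D3(BJ)/def2-SVP in the gas phase on the Z-alkene path, 16.7 kcal/mol, and that on the E-alkene path, 17.2 kcal/mol, are about the same. One more pair of barriers belongs beside the gap given above: the barrier in electronic energy above the reactant at its lowest located minimum at B3LYP-D3(BJ)/def2-SVP in the gas phase on the Z-alkene path, 26.2 kcal/mol, is lower than that on the E-alkene path, 30.4 kcal/mol.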